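`COC(=O)[c:4]1[n:5][n:2][cH:9][n:1][n:6]1.c1ccc([C:8]#[CH:11])nc1`

The bonds I have to make are C4-C11 and C9-C8, in the step `COC(=O)[c:4]1[n:5][n:2][cH:9][n:1][n:6]1.c1ccc([C:8]#[CH:11])nc1>>COC(=O)[C@:4]12[N:5]=[N:2][C@H:9]([N:1]=[N:6]1)[C:8](c1ccccn1)=[CH:11]2`.

As drawn, from left to right, this step is a Diels-Alder reaction of an azine with an alkyne.

I start with the atoms. C4 carries the ester group and C9 carries a hydrogen, and these two carbons stand opposite each other in the six-membered ring of `COC(=O)[c:4]1[n:5][n:2][cH:9][n:1][n:6]1`. In `[CH:11]#[C:8]c1ccccn1`, C8 carries the pyridyl ring and C11 carries a hydrogen. C11-C8 is drawn triple on the left and double on the right. In the old ring, C4-N5, C4-N6, N1-C9 and N2-C9 drop to single bonds. N5-N2 and N6-N1 rise to double bonds. No bond comes apart outright. C4 and C9 end up joined by three bridges of two atoms each: N5-N2, N6-N1 and C11-C8.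

I take the saddle point and the minima on both sides as optimised at B3LYP-D3(BJ)/def2-SVP in the gas phase. Every other level here is a single point on those structures. How high is the saddle point? What number does each level put on it? How far apart do those numbers stand?

From here on, read every energy as electronic energy at B3LYP-D3(BJ)/def2-SVP in the gas phase unless the sentence names something else, and every barrier as measured from the separated molecules. For the saddle point the calculation gives an 8.1 kcal/mol barrier in electronic energy above the separated molecules at B3LYP-D3(BJ)/def2-SVP in the gas phase. Taking the next level on those structures, I get a 5.3 kcal/mol barrier in electronic energy above the separated molecules at PBE0-D3(BJ)/def2-SVP//B3LYP-D3(BJ)/def2-SVP in the gas phase. The third level brings a 13.8 kcal/mol barrier in electronic energy above the separated molecules at ωB97X-D/6-311+G(d,p)//B3LYP-D3(BJ)/def2-SVP in the gas phase.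

Now the product, set against the two starting molecules. The calculation finds a -49.7 kcal/mol reaction energy in electronic energy between the separate, relaxed molecules of the two sides at B3LYP-D3(BJ)/def2-SVP in the gas phase. The next level brings a -59.0 kcal/mol reaction energy in electronic energy between the separate, relaxed molecules of the two sides at PBE0-D3(BJ)/def2-SVP//B3LYP-D3(BJ)/def2-SVP in the gas phase. With the third I have a -48.7 kcal/mol reaction energy in electronic energy between the separate, relaxed molecules of the two sides at ωB97X-D/6-311+G(d,p)//B3LYP-D3(BJ)/def2-SVP in the gas phase.

Finally I set each other barrier beside the one from the geometry's own level, in the same order. For the first of these, in electronic energy in the gas phase, the change from B3LYP-D3(BJ)/def2-SVP to PBE0-D3(BJ)/def2-SVP//B3LYP-D3(BJ)/def2-SVP lowers the barrier, counted from the separated molecules, by 2.8 kcal/mol. And for the second, in electronic energy in the gas phase, the change from B3LYP-D3(BJ)/def2-SVP to ωB97X-D/6-311+G(d,p)//B3LYP-D3(BJ)/def2-SVP raises the barrier, counted from the separated molecules, by 5.7 kcal/mol.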